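In the step `FC(F)[CH2:3][OH:7].C[C:1](CF)=[O:6]>>FC(F)[CH:3]=[O:7].C[C@H:1](CF)[OH:6]`, two bonds have to be broken, H3-C3 and O7-H7, and two have to be made, H3-C1 and H7-O6. The step drawn here, read from left to right, is an uncatalysed transfer of two hydrogens from an alcohol to a carbonyl group. The alcohol `[OH:7][CH2:3]C(F)F` carries H3 on C3 and H7 on O7, and C3 also bears the difluoromethyl group. The carbonyl compound `C[C:1](=[O:6])CF` has C1 doubly bonded to O6, with a methyl group and a fluoromethyl group on C1. H3 has to travel from C3 to C1, and H7 from O7 to O6. Both C3 and C1 stay bonded to oxygen throughout the drawing, O7 on C3 and O6 on C1. On the product side, C3-O7 rises to a double bond in `[O:7]=[CH:3]C(F)F`, and C1-O6 drops to a single bond in `C[C@@H:1]([OH:6])CF`, where C1 carries four different groups: the methyl group, the fluoromethyl group, the former H3 and the hydroxyl group formed by O6 and the former H7.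

Read from the drawing alone, the step leaves several things open: how high the path climbs, where its summit stands, and how the four bonds share out their change. For what follows, the charges are IAO charges and the bond orders are of Wiberg's kind, in the IAO basis. For the energies, unless something else is named, barriers are counted from the complex of the two partners and given in electronic energy, in the gas phase, at B3LYP-D3(BJ)/def2-SVP.

The atoms to watch are H3 and H7. In the calculation, 2% into the stretch of the path in which the bonds change, the electronic energy at B3LYP-D3(BJ)/def2-SVP in the gas phase stands at 12.9 kcal/mol above the complex of the two partners; H3-C1 is 1.88 Å long (bond order 0.05), H7-O6 is 1.58 Å long (0.12), H3-C3 is 1.10 Å long (0.88), O7-H7 is 0.98 Å long (0.74).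

Where along the path does the transition state lie? The transition state is reached at 39% of the stretch of the path in which the bonds change. How high is that point? The calculation gives a 34.7 kcal/mol barrier at B3LYP-D3(BJ)/def2-SVP in the gas phase, in electronic energy, above the complex of the two partners. Beside it stands a 41.3 kcal/mol barrier at ωB97M-V/def2-TZVP//B3LYP-D3(BJ)/def2-SVP in the gas phase, in electronic energy, above the complex of the two partners. How far have the four bonds moved there? At the transition state the four forming and breaking bonds stand, on average, at 53% of their change in bond order; under 40% counts as early and over 60% as late, so it is central; the per cent of the stretch measures something else, the place on the way.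

Do H7-O6 and H3-C1, the two new bonds, change together or one after the other? Along the path H7-O6 and H3-C1 change together. And the two bonds at H3? H3-C3 and H3-C1 are about equally far along at the transition state. And the two at H7? H7-O6 and O7-H7 are about equally far along at the transition state.

Next come C3 and O7, the atoms that give up H3 and H7. 74% into the stretch of the path in which the bonds change, the electronic energy at B3LYP-D3(BJ)/def2-SVP in the gas phase stands at 23.7 kcal/mol above the complex of the two partners; H3-C1 is 1.12 Å long (bond order 0.82), H7-O6 is 0.98 Å long (0.77), H3-C3 is 1.74 Å long (0.10), O7-H7 is 1.67 Å long (0.10). The point at 74% of that stretch is not the path's end: its energy stands 8.3 kcal/mol above the minimum at the product end of the path. For the step as a whole, the calculation finds a reaction energy of 15.4 kcal/mol at B3LYP-D3(BJ)/def2-SVP in the gas phase, in electronic energy, between the minima at the two ends of the path.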